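The bonds to be made and broken in `CC(=O)N(C)[CH2:8][CH2:5][Se@@:6](C)=[O:2]>>CC(=O)N(C)[CH:8]=[CH2:5].C[Se:6][OH:2]` are H8-O2, which forms, and H8-C8 and C5-Se6, which break. The step drawn here, read from left to right, is a selenoxide syn elimination. The reactant `CC(=O)N(C)[CH2:8][CH2:5][Se@@:6](C)=[O:2]` is an acetamide whose nitrogen carries a methyl group and a two-carbon chain. C8 is the chain carbon on nitrogen, and it bears H8 and a second hydrogen. C5 is the methylene carbon between C8 and Se6. Selenium is a stereocentre as drawn, with three substituents: C5, a methyl group and O2, which is doubly bonded to it. H8 passes from C8 to O2. Selenium leaves C5, C8-C5 rises to a double bond, and Se6-O2 drops to a single bond. One product, `[CH2:5]=[CH:8]N(C)C(C)=O`, is an enamide: its nitrogen carries a vinyl group, with C8 on nitrogen and C5 as the methylene end. The other product, `C[Se:6][OH:2]`, is methaneselenenic acid, in which Se6 bears the methyl group and the hydroxyl oxygen O2, with the former H8 on O2. Nothing was optimised in a solvent model: the gas-phase geometries are kept, and the energy in such a model is computed on them as they are; one level serves throughout, B3LYP-D3(BJ)/def2-SVP, and the energies are electronic; every barrier is taken from the reactant at its lowest located minimum. From a conductor-like polarizable continuum model of acetonitrile to the SMD (solvation model based on density) continuum model of acetonitrile this step's barrier goes from 22.6 kcal/mol to 22.0 kcal/mol: a change of -0.6 kcal/mol. In the class as counted, 148 steps, the shifts centre on a median of -0.4 kcal/mol, with eight of ten inside -0.7 kcal/mol to -0.1 kcal/mol; this step is one of the counted; it lies within that span. Where a further step of this class comes in, to get the barrier in the SMD model of acetonitrile, take 0.4 kcal/mol off the one in the conductor-like model of acetonitrile, the margin being 0.3 kcal/mol, the span's greatest distance from the median; what the margin covers is the shift's spread among the counted steps, not a model's error; at 0.3 kcal/mol the margin is over half of the median's 0.4 kcal/mol: the rule says which way the barrier shifts rather than how far. Worked through for this step, 22.6 kcal/mol less 0.4 kcal/mol equals 22.2 kcal/mol, beside 22.0 kcal/mol computed in the SMD model of acetonitrile; the two lie 0.2 kcal/mol apart, inside the margin; with nothing taken off the gap would be 0.6 kcal/mol.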